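`c1coc([C@@H:6]2[CH:4]=[CH:7][S:3]2)c1>>c1coc(/[CH:6]=[CH:4]/[CH:7]=[S:3])c1`

`Fc1ccc([C@H:6]2[CH:4]=[CH:7][S:3]2)cc1>>Fc1ccc(/[CH:6]=[CH:4]/[CH:7]=[S:3])cc1`

The two reactions shown share their class: either one, taken from left to right as drawn, is a four-electron ring opening of a 2H-thiete.

One bond is gone from the right-hand side of both reactions: S3-C6 breaks. On the left of each stands a four-membered ring of one sulfur and three carbons, holding one carbon-carbon double bond, and one ring carbon carries the group. In the 2-furyl member and the 4-fluorophenyl member alike, the ring runs from S3 to C7, on to C4 and C6, and back to S3, with the double bond between C7 and C4. On the right of each stands an open chain of those same four atoms, with S3 at one end and C6 at the other. S3-C7 rises to a double bond and C4-C6 rises to a double bond, while C7-C4 drops to a single bond. No new bond joins atoms that were unbonded on the left.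

The one group that differs sits directly on C6, an atom whose bonds change, on both sides. On the left, C6 is the ring carbon bonded to S3; on the right, it is the carbon end of the chain, in the C4-C6 double bond. The 2-furyl member carries a furan ring there, joined through the carbon next to its oxygen. The 4-fluorophenyl member carries a benzene ring with fluorine opposite the point of attachment.

Structures are not part of the comparison: reactants and products are those optimised at B3LYP-D3(BJ)/def2-SVP for both levels; lower means more negative or less positive, and a lower member is named only where the two differ by more than 1.0 kcal/mol; for both members the reaction energy is taken between the reactant and the product, each at its lowest located minimum, right-hand side less left-hand side; neither the kind of energy nor the medium changes: each number is an electronic reaction energy in the gas phase.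

The 2-furyl member's reaction energy at B3LYP-D3(BJ)/def2-SVP amounts to -17.7 kcal/mol, the 4-fluorophenyl member's to -14.7 kcal/mol, so that the 2-furyl member lies 3.0 kcal/mol lower.

The reaction energies at B3LYP-D3(BJ)/def2-TZVP are -17.4 kcal/mol (the 2-furyl member) and -14.5 kcal/mol (the 4-fluorophenyl member); the difference comes to 2.9 kcal/mol, and the lower value belongs to the 2-furyl member.

On paper, the 4-fluorophenyl member's reaction forwards and the 2-furyl member's backwards add up to an exchange, whose energy is the 4-fluorophenyl member's reaction energy less the 2-furyl member's.

Putting B3LYP-D3(BJ)/def2-TZVP in place of B3LYP-D3(BJ)/def2-SVP shifts the 2-furyl member's reaction energy by +0.3 kcal/mol and the 4-fluorophenyl member's by +0.2 kcal/mol; the difference between the two changes by 0.1 kcal/mol, from +3.0 kcal/mol to +2.9 kcal/mol.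

Within the class (54 counted pairs from 45 reactions), the median sizes are 0.4 kcal/mol for the shift of a reaction energy and 0.5 kcal/mol for the change of a difference; in eight pairs out of ten the change stays at 1.2 kcal/mol or less; for the 40 pairs that can be ranked at B3LYP-D3(BJ)/def2-SVP, the ranking at B3LYP-D3(BJ)/def2-TZVP is the same in 38, reversed in none and too close to call in 2; this pair was itself counted.

For a pair of the class that was not counted, estimate the difference at B3LYP-D3(BJ)/def2-TZVP by the one at B3LYP-D3(BJ)/def2-SVP; eight times out of ten the two lie within 1.2 kcal/mol; the lower member stays the lower in 38 of 40 pairs that can be ranked; here the difference is no steadier than a single reaction energy, whose median shift is 0.4 kcal/mol against 0.5 kcal/mol; the counts compare one setting with the other and give no verdict on either level.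

This pair's own difference changes by 0.1 kcal/mol between the two settings, within the rule's 1.2 kcal/mol; at B3LYP-D3(BJ)/def2-SVP as at B3LYP-D3(BJ)/def2-TZVP, the lower reaction energy belongs to the 2-furyl member.

How often such an estimate holds was counted on some computed cases of the class; for further cases it may hold less often.

The reaction energies are better taken from ωB97M-V/def2-TZVP, which on the same geometries gives -9.2 kcal/mol for the 2-furyl member and -7.1 kcal/mol for the 4-fluorophenyl member.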